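`CCC[NH:7]C.N[N:1]=[O:2]`

On seeing the structures, the forecaster thought of a four-centre addition with a ring of N7, H7, O2 and N1 at the saddle point. The forecaster reasoned that a proton handed over inside so small a ring would move on a bent line, and it reasoned that this geometry should make the barrier high when no third molecule relays the proton. The forecaster judged the amine nitrogen, with its methyl and propyl groups, to be a good nucleophile, and it thought, probably mistakenly, that the same alkyl groups should ease the release of the proton; as donors they make the nitrogen more basic. The amino group on the nitroso nitrogen was thought to donate its lone pair into the nitroso fragment. The forecaster inferred that this donation would make the oxygen a readier taker of the proton, and it inferred that the attacked nitrogen would become a poorer target for the amine. The forecaster assumed that the two sides would lie near each other in energy, so it expected a central transition state. The proton was expected to be shared about equally between N7 and O2, with both distances stretched to the same guessed value. For the barrier, the forecaster reasoned that the help from the amino group should offset only a part of the penalty of the four-centre geometry.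

The structures as drawn set the questions. The reactants are the amine `CCC[NH:7]C` and the nitroso compound `N[N:1]=[O:2]`; the product is the single molecule `CCC[N:7](C)[N:1](N)[OH:2]`. Between reactants and product N1-N7 forms, O2-H7 forms and N7-H7 breaks, and N1-O2 drops to a single bond. The four reacting atoms make up a ring of four atoms at the transition state.

The geometry comes next. The calculation gives lengths of 2.00 Å for N1-N7 and 1.16 Å for O2-H7 and 1.36 Å for N7-H7 at the transition state. For what follows, by bond order is meant the Wiberg bond order in the IAO basis, by charge the IAO charge, at B3LYP-D3(BJ)/def2-SVP on the data set's geometries. The calculation finds a bond order of 0.52 for N1-N7 at the transition state and a bond order of 1.11 for N1-O2. On the two new bonds: the bond order of N1-N7 at the transition state, 0.52, and that of O2-H7, 0.48, are about the same. On the two bonds to the proton: at the transition state, N7-H7 and O2-H7 are about equally far along. As shares of the change between reactant and product, O2-H7 has made 56% of its change in bond order at the transition state, and N7-H7 has made 57% of its change in bond order. For the nitrogen-nitrogen bond, N1-N7 has made 52% of its change in bond order. Over all three, the three forming and breaking bonds have made 55% of their change in bond order on average. The charges in the ring are -0.28 e on N7, 0.30 e on H7 and -0.49 e on O2. The attacked nitrogen carries 0.08 e on N1.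

The remaining question is how high the saddle point stands. On the convention: barriers are counted from the separate reactants, each as the data set optimised it on its own; unless something else is named they are given in electronic energy, in the gas phase, at B3LYP-D3/TZVP. The energies are the RGD1 data set's own, at B3LYP-D3/TZVP; the set assigned the saddle point to this reaction with a trained classifier and reports no path followed from it at a DFT level; bond orders and charges are ours, at B3LYP-D3(BJ)/def2-SVP on the data set's geometries. For the addition the calculation gives a barrier of 45.6 kcal/mol in electronic energy at B3LYP-D3/TZVP in the gas phase (above the separate reactants, each as the data set optimised it on its own). The two sides differ by a reaction energy of 16.7 kcal/mol in electronic energy at B3LYP-D3/TZVP in the gas phase (between the molecules of the two sides, each as the data set optimised it on its own). At this level the two sides lie further apart in energy than the forecaster assumed. For the way back the calculation gives a 28.9 kcal/mol reverse barrier in electronic energy at B3LYP-D3/TZVP in the gas phase (above the product as the data set optimised it on its own).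

The verdicts can now be set down item by item. On the place of the transition state: the blind forecast that the transition state would be central holds: the transition state is central. On the bond from oxygen to the proton: the blind forecast of 1.28 Å for O2-H7 at the transition state came out 0.12 Å too long, which counts as a hit. On the bond from the amine nitrogen to the proton: the forecast of 1.28 Å for N7-H7 came out 0.08 Å too short, which counts as a hit. On the barrier: the blind forecast of 33.0 kcal/mol for the barrier in electronic energy at B3LYP-D3/TZVP in the gas phase (above the separate reactants, each as the data set optimised it on its own) came out 12.6 kcal/mol too low.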